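`CC(C)[N:7]=[N+:8]=[N-:4].C[C:5](C1CC1)=[CH2:6]`

Notes to self, one azide and one alkene.

Two bonds have to be made: N7-C6 and N4-C5. No bond breaks in the drawing. C6-C5 drops to a single bond. N7-N8 drops to a single bond as well.

Written out with its labels, the whole thing is `CC(C)[N:7]=[N+:8]=[N-:4].C[C:5](C1CC1)=[CH2:6]>>CC(C)[N:7]1[N:8]=[N:4][C@:5](C)(C2CC2)[CH2:6]1`.

The step drawn here, read from left to right, is a 1,3-dipolar cycloaddition of an azide to an alkene.

Reading the left side: the azide is a chain of three nitrogens, N7, N8 and N4. N7 carries the isopropyl group, N8 has the formal plus charge, and N4, at the free end, has the formal minus charge. In the alkene, C5 carries a methyl group and a cyclopropyl ring, and C6 is the methylene end, with two hydrogens. C5 has no hydrogen on either side of the arrow.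

Reading the right side: the product holds a five-membered ring, running N7, N8, N4, C5, C6 and back to N7. The azide brings three nitrogens into that ring and the alkene two carbons. N7 is bonded to C6, and N4 is bonded to C5. The isopropyl group stays on N7, and the formal charges of the left side are gone. C5 now has four neighbours: N4, C6, the methyl carbon and a carbon of the cyclopropyl ring. The three-membered ring is drawn intact on the right side.

Now the path, and its conventions. What follows is electronic energy at B3LYP-D3(BJ)/def2-SVP in the gas phase, with each barrier counted from the complex of the two partners, wherever nothing else is named. Bond orders are Wiberg bond orders in the IAO basis.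

The pairs to watch are N7 with C6 and N4 with C5. 24% into the stretch of the path in which the bonds change, the electronic energy at B3LYP-D3(BJ)/def2-SVP in the gas phase stands at 17.2 kcal/mol above the complex of the two partners; N7-C6 is 2.32 Å long (bond order 0.16), N4-C5 is 2.39 Å long (0.14).

Where does the transition state lie? The transition state is reached at 43% of the stretch of the path in which the bonds change. The two forming bonds have made 35% of their change in bond order at the transition state, on average: by that measure (under 40% early, over 60% late) it is early; where it lies on the way, in per cent of the stretch, is another measure. The path has a single stage.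

How high is it? The calculation gives a barrier that comes to 20.2 kcal/mol in electronic energy above the complex of the two partners at B3LYP-D3(BJ)/def2-SVP in the gas phase. Beside it stands a barrier that comes to 24.8 kcal/mol in electronic energy above the complex of the two partners at ωB97M-V/def2-TZVP//B3LYP-D3(BJ)/def2-SVP in the gas phase.

Same two pairs again, N7 with C6 and N4 with C5. 76% into the stretch of the path in which the bonds change, the electronic energy at B3LYP-D3(BJ)/def2-SVP in the gas phase stands at 7.1 kcal/mol above the complex of the two partners; N7-C6 is 1.79 Å long (bond order 0.76), N4-C5 is 1.83 Å long (0.72).

From the point at 76% of that stretch the energy has 29.3 kcal/mol yet to fall to the minimum at the product end of the path. Overall the step has a -22.2 kcal/mol reaction energy in electronic energy between the minima at the two ends of the path at B3LYP-D3(BJ)/def2-SVP in the gas phase.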